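Look at the reacting atoms in `c1c(c(ccc1)Cl)C(c1c(-n2c3c(c[n:6]nc3)nc2C)ccc(Cl)c1)=O.[CH3:2][Br:3]>>Clc1cc(c(-n2c3c(nc2C)c[n+:6]([CH3:2])nc3)cc1)C(c1c(Cl)cccc1)=O.[Br-:3]`. N6 is a ring nitrogen, bonded to a ring carbon that carries hydrogen and to a second ring nitrogen. The ring with these adjacent nitrogens has six atoms, and it is fused to a five-membered ring that carries a methyl group and an aryl group. And the other partner? There C2 carries three hydrogens and Br3. Two bonds change: N6-C2 forms and C2-Br3 breaks. In the product N6 bears a positive formal charge and Br3 is a bromide ion.

What happens here is an SN2 attack on an alkyl halide by a pyridine-type nitrogen.

Now, what is the barrier of this step? You have one saddle point, so how many numbers can you quote for it? Which kind of energy do you mean, and which zero do you take?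

Let us fix the terms: gas-phase electronic energy is meant, counted from the isolated molecules, if nothing else is said. Energies and structures stem from OrbMol v2, a neural network potential. On those terms the step has a barrier that comes to 23.7 kcal/mol above the isolated molecules, in electronic energy. The path started from one starting conformer.

Now leave the bare electronic energy and turn to free energy. In the treatment of low modes after Grimme, the entropy of each vibration lies between that of a harmonic oscillator and that of a free rotor, the softer the vibration the closer to the rotor, while zero-point energy and enthalpy stay harmonic. The step now has a barrier that comes to 35.9 kcal/mol above the isolated molecules, in free energy (low modes treated after Grimme, 298 K, 1 atm). What is the shift? Free energy instead of electronic energy raises the barrier measured from the isolated molecules by 12.2 kcal/mol.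

And the zero? Two partners offer you two choices: the molecules apart, or the molecules in contact. With the second zero this step has a barrier that comes to 30.1 kcal/mol above the two partners' complex, in electronic energy. How far apart do the two zeros lie? From the two partners' complex the electronic barrier is 6.4 kcal/mol higher than from the separate molecules. In free energy the step has a barrier that comes to 31.0 kcal/mol above the complex of the two partners, in free energy. The potential approximates ωB97M-V with def2-TZVPD.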